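In `CC(C)[C@@H]1[C@@H]([N+](=O)[O-])[C@H:1]2[N:4]=[N:9][C@:2]1(C)[N:3]=[N:6]2>>CC(C)[C@@H]1[C@@H]([N+](=O)[O-])[CH:1]=[N:4][N:9]=[C:2]1C.[N:6]#[N:3]` the two bonds that have to break are C2-N3 and N6-C1. The step drawn here, read from left to right, is a retro-Diels-Alder loss of dinitrogen from the bicyclic adduct of an azine and an alkene. The reactant is a cage with C1 and C2 as its two bridgehead carbons. Three bridges of two atoms each run between them: N4 and N9, double-bonded to one another; N3 and N6, also double-bonded to one another; and a pair of saturated ring carbons, each with one hydrogen. C1 carries a hydrogen and is bonded to N4, to N6 and to the ring carbon that bears the nitro group. C2 carries a methyl group and is bonded to N9, to N3 and to the ring carbon that bears the isopropyl group. The bridge of N3 and N6 leaves as dinitrogen, in which N3-N6 rises to a triple bond. The other product has a single six-membered ring, made up of C1, N4, N9, C2 and the two saturated carbons. New in that ring are two carbon-nitrogen double bonds: C1-N4 rises to a double bond, and C2-N9 rises to a double bond, while N4-N9 drops to a single bond. Outside the ring, C1 now bears its hydrogen alone and C2 its methyl group alone. The geometries come from B3LYP-D3(BJ)/def2-SVP; the barriers, electronic energies in the gas phase, count from the reactant at its lowest located minimum. This step's barrier is 11.3 kcal/mol at M06-2X/def2-TZVP and 12.6 kcal/mol at ωB97M-V/def2-TZVP: it moves by +1.3 kcal/mol. Eight of ten of the 376 steps of its class computed alike show a move between +1.2 kcal/mol and +1.5 kcal/mol, with a median of +1.3 kcal/mol: this step lies inside that span. A next step of this class computed alike: its barrier at M06-2X/def2-TZVP plus the class's median, give or take 0.2 kcal/mol, is what to expect at ωB97M-V/def2-TZVP: it held in eight of ten or more of these steps. If nothing is added, this step's barrier at M06-2X/def2-TZVP is 1.3 kcal/mol off the one at ωB97M-V/def2-TZVP; adding the median gives 12.6 kcal/mol and leaves 0.0 kcal/mol: within the allowance. This step is itself among the 376 steps counted.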